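`C1CC[S:1]C1.N#Cc1ccc([CH2:7][F:5])cc1`

Let's put the structures on the board and start with what sits around the atoms that react. S1 is the sulfur of a saturated five-membered ring, and a ring methylene carbon stands on each side of it. C7 is a benzylic methylene carbon: it carries F5 and is joined to a benzene ring, and that ring bears a cyano group para to C7. Here is the reaction as we draw it: `C1CC[S:1]C1.N#Cc1ccc([CH2:7][F:5])cc1>>N#Cc1ccc([CH2:7][S+:1]2CCCC2)cc1.[F-:5]`. The step drawn here, read from left to right, is a bimolecular alkylation of a sulfide by an alkyl halide to a sulfonium salt. Two things change on the board: S1-C7 forms and C7-F5 breaks. On the right S1 has three carbons around it and a formal positive charge, and F5 stands alone as fluoride with a formal negative charge.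

What should we make of this before any numbers? The forecaster reasoned that fluoride would be a poor leaving group and that the carbon-fluorine bond would resist lengthening. The cyano group was thought to help C7 accept the sulfur lone pair. The forecaster argued that the sulfur would be a good nucleophile and would partly make up for the leaving group. It concluded that the barrier would be set by that balance. The forecaster inferred that S1 would have to come close to C7 before F5 began to leave. That would make the transition state late, with S1-C7 changing before C7-F5. One passage through one transition state was expected, with no intermediate between attack and departure.

Now we turn to the calculation. The level is B3LYP-D3(BJ)/ma-def2-SVP (with p functions on hydrogen) in a conductor-like polarizable continuum model of acetonitrile and the energies are given in electronic energy, unless something else is named; a barrier is counted from the complex of the two partners; the geometries were optimised in that medium too. Bond orders are Wiberg bond orders in the IAO basis. Our eyes go to S1 and F5 at C7: at 25% of the stretch of the path in which the bonds change the electronic energy at B3LYP-D3(BJ)/ma-def2-SVP (with p functions on hydrogen) in a conductor-like polarizable continuum model of acetonitrile is 16.1 kcal/mol above the complex of the two partners, with S1-C7 at 2.65 Å (bond order 0.16), C7-F5 at 1.72 Å (0.58).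

Where does the transition state lie along that stretch? The transition state comes at 59% of the stretch of the path in which the bonds change. We check S1-C7 and C7-F5 at that saddle point: at 59% of the stretch of the path in which the bonds change the electronic energy at B3LYP-D3(BJ)/ma-def2-SVP (with p functions on hydrogen) in a conductor-like polarizable continuum model of acetonitrile is 24.5 kcal/mol above the complex of the two partners, with S1-C7 at 2.35 Å (bond order 0.49), C7-F5 at 2.08 Å (0.24).

How high is the climb? On the board goes a 33.9 kcal/mol barrier in electronic energy above the complex of the two partners at ωB97M-V/def2-TZVP//B3LYP-D3(BJ)/ma-def2-SVP (with p functions on hydrogen) in a conductor-like polarizable continuum model of acetonitrile. Right next to it we write a 24.5 kcal/mol barrier in electronic energy above the complex of the two partners at B3LYP-D3(BJ)/ma-def2-SVP (with p functions on hydrogen) in a conductor-like polarizable continuum model of acetonitrile. The blind forecast of 30.0 kcal/mol for the barrier in electronic energy above the complex of the two partners at B3LYP-D3(BJ)/ma-def2-SVP (with p functions on hydrogen) in a conductor-like polarizable continuum model of acetonitrile came out 5.5 kcal/mol too high.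

Now for where the saddle point stands: the blind forecast that the transition state would be late holds: judged by how far the bond changes have come at the transition state, 63% on average (under 40% early, over 60% late), the transition state is late; the per cent of the stretch says where it lies on the way, which is another measure. On the sequence of S1-C7 and C7-F5, the blind forecast that S1-C7 would change before C7-F5 along the path has the numbers leaning against it: they put C7-F5 ahead, though not by enough on every measure for a firm call. The forecast that the path would run in one stage holds: the path runs in one stage.

The point at 59% of the stretch of the path in which the bonds change is not the path's end: its energy stands 15.3 kcal/mol above the minimum at the product end of the path. The calculation gives a reaction energy in electronic energy between the minima at the two ends of the path at B3LYP-D3(BJ)/ma-def2-SVP (with p functions on hydrogen) in a conductor-like polarizable continuum model of acetonitrile that comes to 9.2 kcal/mol.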